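Read the groups off the drawing: `C=C[C:7](C(=O)OC)=[N+:4]=[N-:8].c1coc(C[C:2]#[CH:5])n1>>C=C[C@:7]1(C(=O)OC)[N:4]=[N:8][C:2](Cc2ncco2)=[CH:5]1` is the oxazol-2-yl member. In the diazo partner `C=C[C:7](=[N+:4]=[N-:8])C(=O)OC`, C7 carries a vinyl group and the ester group. N4 is the central nitrogen, with its formal plus charge, and N8 is the terminal nitrogen, with its formal minus charge. On the alkyne, C5 is the terminal carbon and still has its hydrogen, while C2 carries a methylene. In the other member the alkyne is `[CH:5]#[C:2]CCOC`, and a methoxymethyl group replaces the oxazol-2-yl ring on that same methylene. Two bonds form, C7-C5 and N8-C2, while C7-N4 drops to a single bond and C2-C5 drops from a triple to a double bond. The product `C=C[C@@:7]1(C(=O)OC)[CH:5]=[C:2](Cc2ncco2)[N:8]=[N:4]1` has a ring of five atoms. The changed group sits on neither alkyne carbon, and the methylene separates it from C2.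

The forecaster reasoned that the alkyne supplies electrons to an electrophilic dipole, so density on C2 and C5 should help. It judged that an ether oxygen two saturated carbons from C2 would pull only weakly. The chain should then act almost like a plain alkyl group. The forecaster thought an electron-poor oxazole ring one carbon from the alkyne would drain C2 and C5 more effectively and leave a poorer partner. The forecaster expected the methoxymethyl member to have the lower barrier, and it guessed a size for the gap.

Energies are given in electronic energy at ωB97M-V/def2-TZVP//B3LYP-D3(BJ)/def2-SVP in the gas phase and a barrier is counted from the separated molecules, unless something else is named. On which member comes out below the other: the blind forecast that the methoxymethyl member would have the lower barrier does not hold: the barrier in electronic energy above the separated molecules at ωB97M-V/def2-TZVP//B3LYP-D3(BJ)/def2-SVP in the gas phase for the oxazol-2-yl member, 19.2 kcal/mol, is lower than that for the methoxymethyl member, 21.2 kcal/mol. The blind forecast of 1.2 kcal/mol for the gap by which the methoxymethyl member would lie below the other, both barriers taken in electronic energy above the separated molecules at ωB97M-V/def2-TZVP//B3LYP-D3(BJ)/def2-SVP in the gas phase, came out 3.2 kcal/mol too large. Straight from the calculation, the barrier in electronic energy above the separated molecules at ωB97M-V/def2-TZVP//B3LYP-D3(BJ)/def2-SVP in the gas phase of the oxazol-2-yl member lies 2.0 kcal/mol below that of the methoxymethyl member.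

Now each transition state. The changed group hangs off the methylene on C2. The bond to ask about there is N8-C2, then C7-C5 at the vinyl and ester end. Bond orders are Wiberg bond orders in the IAO basis, at B3LYP-D3(BJ)/def2-SVP. The two members are about the same in the mean share of their change in bond order that the two forming bonds have made, the share of its change in bond order that C7-C5 has made, the share of its change in bond order that N8-C2 has made and the synchronicity, all at the transition state. For the position along the path, the transition state is early in both members.

Where does the step end? The reaction energy in electronic energy between the separate, relaxed molecules of the two sides at ωB97M-V/def2-TZVP//B3LYP-D3(BJ)/def2-SVP in the gas phase for the methoxymethyl member, -42.3 kcal/mol, is higher than that for the oxazol-2-yl member, -45.2 kcal/mol. Back to the barriers once more, with the functional used for the geometries: the barrier in electronic energy above the separated molecules at B3LYP-D3(BJ)/def2-SVP in the gas phase for the methoxymethyl member, 16.1 kcal/mol, and that for the oxazol-2-yl member, 15.3 kcal/mol, are about the same.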